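Start with what the forecaster could see, and what it could not. It had the drawn reactant `[CH2:1]=[CH:4][O:6][C@@H:2]([CH:3]=[CH2:8])C1CC1` and the drawn product `[O:6]=[CH:4][CH2:1][CH2:8]/[CH:3]=[CH:2]/C1CC1`, the list of bonds that change, and the method to be used. It had no number from the calculation at all. You can read the same things off the drawing. C2 carries a cyclopropyl group, the ether oxygen O6 and the vinyl group that begins at C3. O6 is tied on its other side to C4, and C4 is doubly bonded to the methylene end C1. In the product C1-C8 is a new bond, O6-C2 is lost, and C4 has become an aldehyde carbon. The three-membered ring is drawn unchanged on both sides.

How did the forecaster get from there to figures? The forecaster pictured a chair of the reacting atoms in which the bond to oxygen would break ahead of the new carbon-carbon bond. It reasoned that positive character should then build at C2 and negative character at O6. The forecaster thought that the cyclopropyl group would support such a carbon and would also conjugate with the double bond developing between C2 and C3. From both effects it expected a barrier below that of the unsubstituted ether. It also expected O6-C2 to be stretched further and C1-C8 to stay longer than in the parent case. The forecaster judged bond breaking to be advanced and bond making moderate, and it expected the atoms to lie about midway between the two sides, so that the transition state would be central.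

Now to the optimised saddle point, and you may take the geometry before any energy. Where does the breaking bond stand? The reactant has O6-C2 measuring 1.43 Å at the reactant end of the path, and the chair has O6-C2 measuring 1.96 Å at the transition state. On this distance, the forecast of 2.00 Å for O6-C2 was 0.04 Å too long, which counts as a hit. And the bond that closes? The same structure shows C1-C8 measuring 2.46 Å, against C1-C8 measuring 1.54 Å at the product end of the path. The blind forecast of 2.30 Å for C1-C8 at the transition state was 0.16 Å too short.

Lengths tell you where the atoms are; how far have the bonds themselves come? A word on terms: by bond order is meant the Wiberg bond order in the IAO basis, by charge the IAO charge, at B3LYP-D3(BJ)/def2-SVP. In the calculation O6-C2 has made 57% of its change in bond order at the transition state, while C1-C8 has made 26% of its change in bond order. You can also look at the pair as one: on average the two forming and breaking bonds stand at 42% of their change in bond order. As to where the saddle point lies on the path, the blind forecast that the transition state would be central holds: the saddle point is central.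

What remains is the height of the climb. You need the convention once: what follows is electronic energy at ωB97M-V/def2-TZVP on geometries from B3LYP-D3(BJ)/def2-SVP in the gas phase wherever nothing else is named, with each barrier counted from the reactant at its lowest located minimum. The step from `C=CO[C@@H](C=C)C1CC1` to the aldehyde comes with a reaction energy of -17.6 kcal/mol in electronic energy between the separate, relaxed molecules of the two sides at ωB97M-V/def2-TZVP//B3LYP-D3(BJ)/def2-SVP in the gas phase. How much does the choice of functional move the barrier? On the same structures one finds a 25.0 kcal/mol barrier in electronic energy above the reactant at its lowest located minimum at B3LYP-D3(BJ)/def2-SVP in the gas phase. The chair itself stands at a 30.2 kcal/mol barrier in electronic energy above the reactant at its lowest located minimum at ωB97M-V/def2-TZVP//B3LYP-D3(BJ)/def2-SVP in the gas phase. Set against that figure, the blind forecast of 26.0 kcal/mol for the barrier in electronic energy above the reactant at its lowest located minimum at ωB97M-V/def2-TZVP//B3LYP-D3(BJ)/def2-SVP in the gas phase was 4.2 kcal/mol too low.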